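Question: how high is the barrier of the step `FC(c1cc(C(=O)N(c2ccc(c(OCc3c(ccc(c3)C)C)[c:1]2)N/C(N)=N\[H])C[CH:7]=[CH2:5])cc(C(F)(F)F)c1)(F)F>>c1c(C(=O)N2C[C@@H:7]([CH2:5])[c:1]3c(OCc4c(ccc(c4)C)C)c(N/C(=N\[H])N)ccc32)cc(cc1C(F)(F)F)C(F)(F)F`, and how long is the forming bond at its transition state?

C1 is a ring carbon drawn with no hydrogen, and it sits between the carbon bearing the amide nitrogen and the carbon bearing the benzyloxy group. The amide nitrogen also carries the allyl group, whose inner carbon is C7 and whose terminal carbon is C5. The acyl part of the amide is a benzoyl group with two trifluoromethyl groups. The reaction is a five-membered ring closure by an aryl radical onto an allyl group. C7-C1 forms, and C5-C7 turns into a single bond.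

The forecaster reasoned that an aryl radical is very reactive and that the step gains a strong sigma bond at the cost of a pi bond. The forecaster judged that the transition state should be early, with a long C7-C1 separation. The tether was thought to hold the allyl group near C1, so little reorganisation should be needed. The forecaster assumed that the benzyloxy group would leave the barrier largely unchanged. It reasoned that freezing the rotors of the tether would add a free-energy penalty to the electronic barrier.

Now the transition state, which has C7-C1 measuring 2.32 Å in the transition structure and C5-C7 measuring 1.34 Å at the transition state. The forecast of 2.32 Å for C7-C1 is exactly the calculated value. For the alkene carbons, the reactant shows C5-C7 of length 1.33 Å at the start of the path, and the product shows C5-C7 measuring 1.48 Å in the path's last minimum.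

The energies come next. Barriers count from the minimum on the reactant side, in gas-phase free energy (298 K, 1 atm, Grimme's treatment of low modes). OrbMol v2 (a neural network potential) yielded the geometries and energies. This step has a barrier that comes to 1.2 kcal/mol. The blind guess of 6.0 kcal/mol for the barrier lies 4.8 kcal/mol over the calculated value. On the energy of the step as a whole, the computation finds a -35.1 kcal/mol reaction energy between the two end minima. The path was traced from one starting conformer. The potential imitates ωB97M-V/def2-TZVPD.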